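Start with the ring of reacting atoms: at the saddle point of `F[C:5]([CH:2]=[CH2:1])=[CH2:6].O=C[C:8](F)=[CH2:7]>>O=C[C@:8]1(F)[CH2:6][C:5](F)=[CH:2][CH2:1][CH2:7]1`, six atoms form it, in the order C1, C2, C5, C6, C8, C7. The step drawn here, read from left to right, is a Diels-Alder reaction.

Read the drawing with me. Which bonds have to form? C1-C7 forms, and C6-C8 forms, and these two close the new ring of the product. What becomes of the old double bonds? C1-C2 drops to a single bond, C5-C6 drops to a single bond, and C7-C8 drops to a single bond, while C2-C5 rises to a double bond. And the substituents? C5 keeps its fluorine, and C8 keeps both its fluorine and its formyl group. The saddle point is endo, with formyl as the reference group, and s-cis.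

Where was that saddle point found? The saddle point and the minima on both sides were optimised at B3LYP-D3(BJ)/def2-SVP, and every other level here is a single point on those geometries. Two questions are open. How high is the barrier at the geometry's own level? And how far does that number differ at each of the other levels?

What follows is electronic energy at B3LYP-D3(BJ)/def2-SVP in the gas phase, with each barrier counted from the separated molecules, wherever nothing else is named.

You take the shifts ahead of the barriers, one level at a time. With the basis set held, in electronic energy in the gas phase, the change from B3LYP-D3(BJ)/def2-SVP to B3LYP/def2-SVP//B3LYP-D3(BJ)/def2-SVP raises the barrier, counted from the separated molecules, by 8.2 kcal/mol. Now the basis set is a different one: in electronic energy in the gas phase, the change from B3LYP-D3(BJ)/def2-SVP to B3LYP/6-31G(d)//B3LYP-D3(BJ)/def2-SVP raises the barrier, counted from the separated molecules, by 7.6 kcal/mol (this shift includes the effect of dropping the dispersion correction). Which shift belongs to the other level with that basis set? In electronic energy in the gas phase, the change from B3LYP-D3(BJ)/def2-SVP to B3LYP-D3(BJ)/6-31G(d)//B3LYP-D3(BJ)/def2-SVP moves the barrier, counted from the separated molecules, by 0.7 kcal/mol: the two values count as about the same. Two levels remain, and they share one basis set. For the first of them, in electronic energy in the gas phase, the change from B3LYP-D3(BJ)/def2-SVP to B3LYP-D3(BJ)/def2-TZVP//B3LYP-D3(BJ)/def2-SVP raises the barrier, counted from the separated molecules, by 3.5 kcal/mol. For the second, in electronic energy in the gas phase, the change from B3LYP-D3(BJ)/def2-SVP to PBE0-D3(BJ)/def2-TZVP//B3LYP-D3(BJ)/def2-SVP moves the barrier, counted from the separated molecules, by 0.5 kcal/mol: the two values count as about the same.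

Now the barriers themselves, in the same order. The geometry's own level stands at the head, with a 10.9 kcal/mol barrier in electronic energy above the separated molecules at B3LYP-D3(BJ)/def2-SVP in the gas phase. Next the calculation has a 19.1 kcal/mol barrier in electronic energy above the separated molecules at B3LYP/def2-SVP//B3LYP-D3(BJ)/def2-SVP in the gas phase. Then comes an 18.5 kcal/mol barrier in electronic energy above the separated molecules at B3LYP/6-31G(d)//B3LYP-D3(BJ)/def2-SVP in the gas phase. The row goes on with a 10.2 kcal/mol barrier in electronic energy above the separated molecules at B3LYP-D3(BJ)/6-31G(d)//B3LYP-D3(BJ)/def2-SVP in the gas phase. Then you read a 14.4 kcal/mol barrier in electronic energy above the separated molecules at B3LYP-D3(BJ)/def2-TZVP//B3LYP-D3(BJ)/def2-SVP in the gas phase. The row closes with an 11.4 kcal/mol barrier in electronic energy above the separated molecules at PBE0-D3(BJ)/def2-TZVP//B3LYP-D3(BJ)/def2-SVP in the gas phase.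

What separates the two ends of the step? Take the reaction energies in that order too. You start from a -47.0 kcal/mol reaction energy in electronic energy between the separate, relaxed molecules of the two sides at B3LYP-D3(BJ)/def2-SVP in the gas phase. Next comes a -40.2 kcal/mol reaction energy in electronic energy between the separate, relaxed molecules of the two sides at B3LYP/def2-SVP//B3LYP-D3(BJ)/def2-SVP in the gas phase. Then stands a -40.3 kcal/mol reaction energy in electronic energy between the separate, relaxed molecules of the two sides at B3LYP/6-31G(d)//B3LYP-D3(BJ)/def2-SVP in the gas phase. The row goes on with a -47.1 kcal/mol reaction energy in electronic energy between the separate, relaxed molecules of the two sides at B3LYP-D3(BJ)/6-31G(d)//B3LYP-D3(BJ)/def2-SVP in the gas phase. Then you read a -40.4 kcal/mol reaction energy in electronic energy between the separate, relaxed molecules of the two sides at B3LYP-D3(BJ)/def2-TZVP//B3LYP-D3(BJ)/def2-SVP in the gas phase. The row closes with a -51.7 kcal/mol reaction energy in electronic energy between the separate, relaxed molecules of the two sides at PBE0-D3(BJ)/def2-TZVP//B3LYP-D3(BJ)/def2-SVP in the gas phase.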